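`N#CC[N:6]=[N+:8]=[N-:3].CC(=O)[C:4](C)=[CH2:2]>>CC(=O)[C@:4]1(C)[N:3]=[N:8][N:6](CC#N)[CH2:2]1`

`N#CC[N:6]=[N+:8]=[N-:3].C[C:4](C)=[CH2:2]>>C[C:4]1(C)[N:3]=[N:8][N:6](CC#N)[CH2:2]1`

Taken from left to right as drawn, the one reaction is a 1,3-dipolar cycloaddition of an azide to an alkene and so is the other.

One change separates the two drawings: the acetyl member has an acetyl group on C4 where the methyl member has a methyl group. Left-hand side of each: two separate molecules. One is the same azide in both, a chain N6, N8, N3 with N8 formally positive, N3 formally negative and a cyanomethyl group on N6. The other is an alkene, with C2 as its terminal methylene and C4 at the other end of the double bond; C4 carries a methyl group beside the changed group. Right-hand side of each: one molecule, with a five-membered ring running C4, N3, N8, N6, C2. Two bonds form, N6-C2 and N3-C4. C2-C4 drops to a single bond and N6-N8 drops to a single bond; both pairs of atoms stay bonded, so no connection is lost. The formal charges on N8 and N3 are gone on the right-hand side. The changed group sits directly on C4, one of the atoms whose bonds change, on both sides of each reaction, and on the right-hand side C4 is a ring atom.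

Right-hand side less left-hand side, taken between the separate, relaxed molecules of the two sides: that is either member's reaction energy; lower means further towards the negative; at 1.0 kcal/mol or less apart, two reaction energies are too close to call; the four reaction energies are computed at B3LYP-D3(BJ)/def2-SVP for the gas phase; neither kind of energy has structures of its own: structures and harmonic frequencies are those of B3LYP-D3(BJ)/def2-SVP; zero-point correction means adding, for each molecule, the energy that its harmonic vibrations keep at absolute zero. The acetyl member's reaction energy in electronic energy amounts to -30.0 kcal/mol, the methyl member's to -31.8 kcal/mol: a difference of 1.8 kcal/mol, and the methyl member lies lower. In the zero-point-corrected energy the reaction energy of the acetyl member is -26.2 kcal/mol and that of the methyl member -27.5 kcal/mol; the difference comes to 1.3 kcal/mol, and the lower value belongs to the methyl member. The methyl member's reaction energy less the acetyl member's equals the energy of an exchange on paper, in which the methyl member's reaction runs forwards and the acetyl member's backwards. Between electronic energy and the zero-point-corrected energy the shifts in reaction energy are +3.8 kcal/mol for the acetyl member, +4.3 kcal/mol for the methyl member; the difference was -1.8 kcal/mol and becomes -1.3 kcal/mol: a change of 0.5 kcal/mol. Within the class (490 counted pairs from 505 reactions), the median sizes are 4.1 kcal/mol for the shift of a reaction energy and 0.2 kcal/mol for the change of a difference; in eight pairs out of ten the change stays at 0.4 kcal/mol or less; a lower member is named in electronic energy in 350 pairs; in the zero-point-corrected energy that member stays lower in 336, gives way in none, and the call is too close in 14; this pair was itself counted. Given a further pair from this class, the difference in electronic energy serves as the estimate in the zero-point-corrected energy, to within 0.4 kcal/mol eight times out of ten; the ranking is kept in 336 of 350 ranked pairs; one reaction energy alone shifts by 4.1 kcal/mol in the median, at least double the 0.2 kcal/mol of a difference; the 0.4 kcal/mol reflects how the differences scatter, not how accurate the harmonic treatment is. The rule, applied to this pair, misses by 0.5 kcal/mol, outside the 0.4 kcal/mol allowed; the ranking is the same both times: the methyl member lies lower in electronic energy and in the zero-point-corrected energy.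

How often such an estimate holds was counted on some computed cases of the class; for further cases it may hold less often.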